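I start with the drawing. The reaction as drawn is `C[O-:8].C[CH2:5][N+:3](C)(C)C>>C[O:8][CH2:5]C.C[N:3](C)C`.

Take the left side. In `C[O-:8]`, O8 bears the negative charge, and a single methyl group sits on it. Nothing else sits on O8. In `C[CH2:5][N+:3](C)(C)C`, N3 bears the positive charge. Four carbons sit on N3: three methyl groups and C5. C5 is a methylene carbon. It carries two hydrogens, with N3 on one side and a methyl group on the other. C5 and that methyl group make up an ethyl group.

Now the right side. In `C[O:8][CH2:5]C`, O8 stands between its methyl group and C5. In `C[N:3](C)C`, N3 carries three methyl groups and no charge. I count the changes. One bond forms: O8-C5. One bond breaks: C5-N3. C5 is the atom shared by both changes, so the ethyl group passes from N3 to O8. The three methyl groups on N3 stay where they are. The methyl group on O8 stays too. The negative charge and the positive charge are both gone on the right. That is my reading of the drawing, and I commit to it.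

The step drawn here, read from left to right, is a bimolecular nucleophilic substitution at an onium salt by an anion.

I need numbers now, so I fix the terms. Unless something else is named, an energy here is an electronic energy at B3LYP-D3(BJ)/ma-def2-SVP (with p functions on hydrogen) in a conductor-like polarizable continuum model of acetonitrile and a barrier is counted from the complex of the two partners; the geometries were optimised in that medium too. Charges are IAO charges and bond orders are Wiberg bond orders in the IAO basis.

I go along the path from the reactant end. I keep two labels in view, O8-C5 and C5-N3. The point at 26% of the stretch of the path in which the bonds change has an electronic energy at B3LYP-D3(BJ)/ma-def2-SVP (with p functions on hydrogen) in a conductor-like polarizable continuum model of acetonitrile of 20.0 kcal/mol above the complex of the two partners, with 2.25 Å for O8-C5 (bond order 0.19), 1.86 Å for C5-N3 (0.62).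

Where does the transition state lie? The transition state is reached at 39% of the stretch of the path in which the bonds change.

How high does it stand? The calculation gives a barrier of 22.0 kcal/mol at B3LYP-D3(BJ)/ma-def2-SVP (with p functions on hydrogen) in a conductor-like polarizable continuum model of acetonitrile, in electronic energy, above the complex of the two partners. Beside it stands a barrier of 24.7 kcal/mol at ωB97M-V/def2-TZVP//B3LYP-D3(BJ)/ma-def2-SVP (with p functions on hydrogen) in a conductor-like polarizable continuum model of acetonitrile, in electronic energy, above the complex of the two partners.

How far have the two bonds changed at that transition state? At the transition state the two forming and breaking bonds stand, on average, at 41% of their change in bond order; under 40% counts as early and over 60% as late, so it is central; the per cent of the stretch measures something else, the place on the way.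

The path has a single stage.

I go on towards the product side and look again at O8 and N3, each measured from C5. The point at 95% of the stretch of the path in which the bonds change has an electronic energy at B3LYP-D3(BJ)/ma-def2-SVP (with p functions on hydrogen) in a conductor-like polarizable continuum model of acetonitrile of 5.5 kcal/mol below the complex of the two partners, with 1.55 Å for O8-C5 (bond order 0.86), 2.49 Å for C5-N3 (0.04). The point at 95% of that stretch is not the path's end: its energy stands 14.2 kcal/mol above the minimum at the product end of the path. The step has a -19.7 kcal/mol reaction energy at B3LYP-D3(BJ)/ma-def2-SVP (with p functions on hydrogen) in a conductor-like polarizable continuum model of acetonitrile, in electronic energy, between the minima at the two ends of the path.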